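Start with the groups, in `C[C:1]#[N+:5][O-:4].C/[CH:8]=[N:6]/c1ccc(F)cc1>>C[C:1]1=[N:5][O:4][C@@H:8](C)[N:6]1c1ccc(F)cc1`. C1 carries a methyl group and is joined to N5, which in turn carries O4. On the left N5 bears a formal plus charge and O4 a formal minus charge; on the right both are neutral. C8 of the imine carries a methyl group and a hydrogen, and N6 carries a fluorophenyl ring, with the fluorine para to the nitrogen. What must change? Two bonds form, C1-N6 and O4-C8, so the atoms C1, N5, O4, C8 and N6 close into a ring of five. N6-C8 drops to a single bond, and C1-N5 is drawn triple on the left and double on the right.

The step drawn here, read from left to right, is a 1,3-dipolar cycloaddition of a nitrile oxide to an imine.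

The saddle point of this step and the minima on both sides were optimised at B3LYP-D3(BJ)/def2-SVP. At the saddle point the reacting atoms form a ring of five atoms. Three questions are open. How high is the barrier? How much energy separates the two sides? And how far do those numbers differ when other levels are applied to these structures?

Unless the sentence names something else, read every energy as electronic energy at B3LYP-D3(BJ)/def2-SVP in the gas phase and every barrier as measured from the separated molecules.

How high is the pass, then? The calculation finds a barrier of 5.5 kcal/mol above the separated molecules, in electronic energy at B3LYP-D3(BJ)/def2-SVP in the gas phase. For the whole step, you get a reaction energy that comes to -39.1 kcal/mol between the separate, relaxed molecules of the two sides, in electronic energy at B3LYP-D3(BJ)/def2-SVP in the gas phase.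

Now keep the structures and take the single points, one after the other. What comes out for the saddle point? You find a barrier of 8.6 kcal/mol above the separated molecules, in electronic energy at PBE0-D3(BJ)/def2-TZVP//B3LYP-D3(BJ)/def2-SVP in the gas phase. And for the whole step? Here you have a reaction energy that comes to -41.8 kcal/mol between the separate, relaxed molecules of the two sides, in electronic energy at PBE0-D3(BJ)/def2-TZVP//B3LYP-D3(BJ)/def2-SVP in the gas phase. What is the shift? Set against B3LYP-D3(BJ)/def2-SVP, PBE0-D3(BJ)/def2-TZVP//B3LYP-D3(BJ)/def2-SVP raises the barrier, counted from the separated molecules, by 3.1 kcal/mol; both barriers are in electronic energy in the gas phase.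

Then take the next single points, again on those structures. The saddle point now carries a barrier of 8.5 kcal/mol above the separated molecules, in electronic energy at ωB97X-D/def2-SVP//B3LYP-D3(BJ)/def2-SVP in the gas phase. The whole step comes with a reaction energy that comes to -45.1 kcal/mol between the separate, relaxed molecules of the two sides, in electronic energy at ωB97X-D/def2-SVP//B3LYP-D3(BJ)/def2-SVP in the gas phase. And the shift here? Set against B3LYP-D3(BJ)/def2-SVP, ωB97X-D/def2-SVP//B3LYP-D3(BJ)/def2-SVP raises the barrier, counted from the separated molecules, by 3.0 kcal/mol; both barriers are in electronic energy in the gas phase.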